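What can be relied on before any energy is named? Only the structures, so start there. The step as drawn is `O=[C:5]=[CH:4]c1cccs1.Fc1cc(F)cc([CH:8]=[O:9])c1>>O=[C:5]1[C@H:4](c2cccs2)[C@H:8](c2cc(F)cc(F)c2)[O:9]1`. C4 carries a hydrogen and a thiophene ring, attached through the ring carbon next to sulfur, and it is double-bonded to C5, which is double-bonded to its own oxygen. C8 is the carbon of an aldehyde: it carries a hydrogen and a phenyl ring with two fluorine atoms, both meta to C8, and it is double-bonded to O9.

What has to change? C4-C8 forms and C5-O9 forms, while C4-C5 drops to a single bond and C8-O9 drops to a single bond. In the drawn product, C4, C5, O9 and C8 make up a four-membered ring, with the thiophene ring on C4 and the fluorinated ring on C8. The step drawn here, read from left to right, is a [2+2] cycloaddition of a ketene with a carbonyl compound to a beta-lactone.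

The saddle point of this step and the minima on both sides were optimised at B3LYP-D3(BJ)/def2-SVP, and every other level met below is a single point on those geometries. A sceptic has three things to ask. How high is the barrier at that level? What do the other levels give for this same saddle point? And how far does each lie from the first number?

Energies are given in electronic energy at B3LYP-D3(BJ)/def2-SVP in the gas phase, unless something else is named, and a barrier is counted from the separated molecules. The height in question is a barrier of 12.5 kcal/mol in electronic energy above the separated molecules at B3LYP-D3(BJ)/def2-SVP in the gas phase.

Does that number rest on the basis set? A single point with another basis set returns a barrier of 11.6 kcal/mol in electronic energy above the separated molecules at B3LYP-D3(BJ)/6-31G(d)//B3LYP-D3(BJ)/def2-SVP in the gas phase. What happens once the method changes as well? The next single point yields a barrier of 14.1 kcal/mol in electronic energy above the separated molecules at PBE0-D3(BJ)/def2-TZVP//B3LYP-D3(BJ)/def2-SVP in the gas phase. Two single points remain to be asked. The first of them brings a barrier of 21.6 kcal/mol in electronic energy above the separated molecules at ωB97M-V/def2-TZVP//B3LYP-D3(BJ)/def2-SVP in the gas phase. The second brings a barrier of 22.5 kcal/mol in electronic energy above the separated molecules at ωB97X-D/def2-TZVP//B3LYP-D3(BJ)/def2-SVP in the gas phase.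

What about the other end of the step, the drawn product against the reactants? Starting again where the geometries were found, the calculation has a reaction energy in electronic energy between the separate, relaxed molecules of the two sides at B3LYP-D3(BJ)/def2-SVP in the gas phase that comes to -28.5 kcal/mol. The change of basis set brings a reaction energy in electronic energy between the separate, relaxed molecules of the two sides at B3LYP-D3(BJ)/6-31G(d)//B3LYP-D3(BJ)/def2-SVP in the gas phase that comes to -29.2 kcal/mol. The next single point brings a reaction energy in electronic energy between the separate, relaxed molecules of the two sides at PBE0-D3(BJ)/def2-TZVP//B3LYP-D3(BJ)/def2-SVP in the gas phase that comes to -32.3 kcal/mol. The remaining two bring a reaction energy in electronic energy between the separate, relaxed molecules of the two sides at ωB97M-V/def2-TZVP//B3LYP-D3(BJ)/def2-SVP in the gas phase that comes to -31.3 kcal/mol and a reaction energy in electronic energy between the separate, relaxed molecules of the two sides at ωB97X-D/def2-TZVP//B3LYP-D3(BJ)/def2-SVP in the gas phase that comes to -29.6 kcal/mol.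

That leaves the last question: how large is each gap from the first barrier, taken in the same order? Begin with the change of basis set: in electronic energy in the gas phase, the change from B3LYP-D3(BJ)/def2-SVP to B3LYP-D3(BJ)/6-31G(d)//B3LYP-D3(BJ)/def2-SVP moves the barrier, counted from the separated molecules, by 0.9 kcal/mol, which counts as about the same. For the next single point, in electronic energy in the gas phase, the change from B3LYP-D3(BJ)/def2-SVP to PBE0-D3(BJ)/def2-TZVP//B3LYP-D3(BJ)/def2-SVP raises the barrier, counted from the separated molecules, by 1.5 kcal/mol. Then, in electronic energy in the gas phase, the change from B3LYP-D3(BJ)/def2-SVP to ωB97M-V/def2-TZVP//B3LYP-D3(BJ)/def2-SVP raises the barrier, counted from the separated molecules, by 9.1 kcal/mol. And for the last of the series, in electronic energy in the gas phase, the change from B3LYP-D3(BJ)/def2-SVP to ωB97X-D/def2-TZVP//B3LYP-D3(BJ)/def2-SVP raises the barrier, counted from the separated molecules, by 10.0 kcal/mol.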